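Which way round does the alkyne add to this carbon-sulfur-oxygen unit, and how high is the barrier each way?

Let us begin with what the drawings tell us. One partner is `C/[C:9](c1cccc(C#N)c1)=[S+:4]\[O-:1]`. Its carbon C9 carries a methyl group and an aryl ring with a cyano group in the meta position, and C9 is doubly bonded to S4. S4 bears a formal positive charge and is joined to O1, which bears a formal negative charge. That gives a chain of three atoms, C9, S4 and O1, with two open ends, C9 and O1. The other partner is `FC(F)(F)[C:8]#[CH:3]`. Its triple bond runs between C8 and C3. C8 carries the trifluoromethyl group and C3 carries a hydrogen. So the two alkyne carbons are distinct, and each can go to either end of the chain.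

Now the fork. Whichever way the alkyne adds, two new bonds form and a ring of five atoms closes, holding C9, S4, O1, C3 and C8. C8-C3 drops to a double bond and C9-S4 drops to a single bond. On the substituted carbon at carbon path, C9-C8 forms and O1-C3 forms, as drawn: `C/[C:9](c1cccc(C#N)c1)=[S+:4]\[O-:1].FC(F)(F)[C:8]#[CH:3]>>C[C@@:9]1(c2cccc(C#N)c2)[S:4][O:1][CH:3]=[C:8]1C(F)(F)F`. The product `C[C@@:9]1(c2cccc(C#N)c2)[S:4][O:1][CH:3]=[C:8]1C(F)(F)F` has the carbon bearing the trifluoromethyl group joined to C9. On the substituted carbon at oxygen path, C9-C3 forms and O1-C8 forms: `C/[C:9](c1cccc(C#N)c1)=[S+:4]\[O-:1].FC(F)(F)[C:8]#[CH:3]>>C[C@@:9]1(c2cccc(C#N)c2)[S:4][O:1][C:8](C(F)(F)F)=[CH:3]1`. The product `C[C@:9]1(c2cccc(C#N)c2)[CH:3]=[C:8](C(F)(F)F)[O:1][S:4]1` has that carbon joined to O1. In both products C9 keeps its methyl group and its aryl ring.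

What would one expect from the structures alone? The forecaster reasoned that C9 was the nucleophilic end of the chain, which is probably a mistake, since in such a chain that end is usually the oxygen. On that probably mistaken premise, the forecaster thought that O1 was the less donating end. It reasoned that the trifluoromethyl group would polarise the triple bond and that C3 would be the electrophilic alkyne carbon. The forecaster judged that C8 would be the more hindered end of the alkyne. The forecaster argued that C9-C3 would join the supposedly nucleophilic carbon to the electrophilic one and would keep the substituted C9 away from the trifluoromethyl group. It expected the other pairing to mismatch that assumed polarity. The forecaster expected that the substituted carbon at oxygen path would have the lower barrier, and that polarity and hindrance would push the gap the same way.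

What follows is electronic energy at ωB97M-V/def2-TZVP on geometries from B3LYP-D3(BJ)/def2-SVP in the gas phase wherever nothing else is named, with each barrier counted from the separated molecules. On the two barriers, the blind forecast that the substituted carbon at oxygen path would have the lower barrier does not hold: the barrier in electronic energy above the separated molecules at ωB97M-V/def2-TZVP//B3LYP-D3(BJ)/def2-SVP in the gas phase on the substituted carbon at carbon path, 17.4 kcal/mol, is lower than that on the substituted carbon at oxygen path, 19.7 kcal/mol. Between the two transition states, the barrier in electronic energy above the separated molecules at ωB97M-V/def2-TZVP//B3LYP-D3(BJ)/def2-SVP in the gas phase of the substituted carbon at oxygen path lies 2.3 kcal/mol above that of the substituted carbon at carbon path, and the substituted carbon at carbon path is favoured over the substituted carbon at oxygen path, of the paths computed. The blind forecast of 3.0 kcal/mol for the gap by which the substituted carbon at oxygen path would lie below the other, both barriers taken in electronic energy above the separated molecules at ωB97M-V/def2-TZVP//B3LYP-D3(BJ)/def2-SVP in the gas phase, came out 5.3 kcal/mol too large.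

Now let us follow each path to its transition state. In both, the reacting atoms form a ring of five atoms. How far have the new bonds come there? Bond orders are Wiberg bond orders in the IAO basis, at B3LYP-D3(BJ)/def2-SVP. Taking the bonds in turn, C9-C8 stands at 26% of its change in bond order at the transition state of the substituted carbon at carbon path, and O1-C3 stands at 32% of its change in bond order. Across the fork, C9-C3 stands at 31% of its change in bond order at the transition state of the substituted carbon at oxygen path, and O1-C8 stands at 28% of its change in bond order. The transition state is early in both paths, and the two paths are about the same in the mean share of their change in bond order that the two forming bonds have made and the synchronicity, all at the transition state.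

Next come the products at the far end of each path. The reaction energy in electronic energy between the separate, relaxed molecules of the two sides at ωB97M-V/def2-TZVP//B3LYP-D3(BJ)/def2-SVP in the gas phase on the substituted carbon at carbon path, -54.9 kcal/mol, is lower than that on the substituted carbon at oxygen path, -52.2 kcal/mol.

A second pair of barriers stands beside the ones we began with: the barrier in electronic energy above the separated molecules at B3LYP-D3(BJ)/def2-SVP in the gas phase on the substituted carbon at oxygen path, 10.8 kcal/mol, is higher than that on the substituted carbon at carbon path, 6.8 kcal/mol.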